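How far along its path does the saddle point of this step lie, and does the step stand where its like stand?

Let us go slowly and start from the drawing: `CCC(=O)[C@H:7]1[C:1](=O)[O:8][C:2]1=C(C)C>>CCC(=O)[CH:7]=[C:2]=C(C)C.O=[C:1]=[O:8]`.

The reactant holds a four-membered ring of C7, C1, O8 and C2. C1 is the carbonyl carbon of the lactone: it bears a doubly bonded oxygen that carries no label, and it is joined to the ring oxygen O8. O8 is also joined to C2. From C2 a double bond leaves the ring and runs to a carbon with two methyl groups on it. C7 stands between C1 and C2. It bears one hydrogen and a propanoyl group, whose ketone carbonyl is attached directly to C7, and it is the one stereocentre drawn in the reactant.

As drawn, from left to right, this step is a loss of carbon dioxide from a 4-alkylidene beta-lactone to an allene.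

Now go round the ring bond by bond. It has four: C7-C1, C1-O8, O8-C2 and C2-C7. C7-C1 breaks. O8-C2 breaks. These are the two bonds that break, and they share no atom. The other two ring bonds stay in place. C1-O8 rises to a double bond. C7-C2 rises to a double bond.

Count what C1 holds at the end: its carbonyl oxygen and O8, each doubly bonded, and nothing else. That is the carbon dioxide, `O=C=O`. C2 keeps its double bond to the carbon with the two methyl groups and has a second double bond, to C7. This gives the allene `CCC(=O)[CH:7]=[C:2]=C(C)C`, with C2 as the middle carbon of its chain of three. C7 keeps its hydrogen and its propanoyl group, and the ketone carbonyl stands in the product as it stood in the reactant. The stereocentre at C7 is gone in the product as drawn.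

One molecule goes in and two come out, with no atom added or taken away. Every bond that changes lies in the ring, and the propanoyl group and the two methyl groups keep all their bonds as drawn. The drawing leaves open where the saddle point stands between these two ends, and how the two breaking bonds stand there.

Energies are electronic, at B3LYP-D3(BJ)/def2-SVP in the gas phase, counted from the minimum at the reactant end of the path; how far a bond has come means the share made of its change in Wiberg bond order between the path's two ends. This step's barrier is 40.3 kcal/mol and its reaction energy -8.5 kcal/mol. The saddle point in numbers: C7-C1 1.86 Å (bond order 0.47) and O8-C2 2.09 Å (bond order 0.23). The 39 steps of its class, computed alike, have a median of 61% for how far the two breaking bonds have come at the saddle point, and eight of ten lie between 60% and 63%; here it is 62% on the mean: this step lies at the upper edge of that span, within a point of its end. Of these steps the half with a reaction energy of -3.5 kcal/mol or under has its saddle points at a median of 62%, the other half at 61%: within a point of each other: in this class the two halves do not part; this step is of the more downhill half. Three classes, computed alike and ordered by their median reaction energies, each with that median and, behind it, the median of how far the bonds have come at its saddle points: a gas-phase shift of a hydrogen from oxygen to silicon within the Lewis adduct of a silylene with a single water or alcohol molecule, the second half of the insertion into the O-H bond, 99 steps: -55.3 kcal/mol, 60%; a 1,3-dipolar cycloaddition of a nitrone to a thiocarbonyl group, 32 steps: -15.2 kcal/mol, 34%; this step's class, 39 steps: -3.5 kcal/mol, 61%. Of every 100 steps of this step's class 0 have the bond in C7-C1's place further along at the saddle point, 97 the one in O8-C2's place, and in 3 the two are level or no call can be made; in this step O8-C2 is the further along. On a next step of this step's class allow for 2 points to either side of the class's median: eight of ten or more of its steps lie within that.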